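The one bond that has to be made in `O=C[C:7]([CH:6]=[CH2:4])=[N+:1]=[N-:9]>>O=C[C:7]1=[CH:6][CH2:4][N:9]=[N:1]1` is C4-N9, and no bond has to be broken outright. C4-C6 and N1-C7 drop to single bonds, and C6-C7 rises to a double bond. N1-N9 is drawn as a double bond on both sides of the arrow.

In the reactant C7 carries three groups: the formyl group, the vinyl group made of C6 and C4, and the diazo group, with N1 bonded to C7 and N9 at its free end. N1 bears the formal positive charge and N9 the formal negative one. C4 is the methylene end of the vinyl group, so the new bond joins the two outer ends of the chain C4, C6, C7, N1, N9. The product has a ring of five atoms. Walking round it from C7 one meets C6, C4, N9 and N1, and N1 is bonded back to C7. The product carries no formal charges, and the formyl group stays on C7.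

The step drawn here, read from left to right, is a 1,5-electrocyclisation of a vinyldiazo compound to a 3H-pyrazole.

The drawing leaves open where on the path the transition state lies, how high it stands and in how many stages the path runs. The atoms to look at along the way are C4 and N9, through the length of C4-N9 and its bond order. By bond order is meant the Wiberg bond order in the IAO basis. Unless something else is named, an energy here is an electronic energy at B3LYP-D3(BJ)/def2-SVP in the gas phase, and a barrier is counted from the minimum at the reactant end of the path.

Where does the transition state lie? The transition state comes at 47% of the stretch of the path in which the bonds change, and judged by how far the bond changes have come, the transition state is central. The bond to look at there is C4-N9. 47% into the stretch of the path in which the bonds change, the electronic energy at B3LYP-D3(BJ)/def2-SVP in the gas phase stands at 29.0 kcal/mol above the minimum at the reactant end of the path; C4-N9 is 2.13 Å long (bond order 0.48).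

How high is the barrier? The calculation returns a barrier of 29.0 kcal/mol in electronic energy above the minimum at the reactant end of the path at B3LYP-D3(BJ)/def2-SVP in the gas phase. Beside it stands a barrier of 28.9 kcal/mol in electronic energy above the minimum at the reactant end of the path at ωB97M-V/def2-TZVP//B3LYP-D3(BJ)/def2-SVP in the gas phase.

In how many stages does the path run? The path runs in one stage.

Then comes one more look at C4-N9. 96% into the stretch of the path in which the bonds change, the electronic energy at B3LYP-D3(BJ)/def2-SVP in the gas phase stands at 7.1 kcal/mol above the minimum at the reactant end of the path; C4-N9 is 1.62 Å long (bond order 0.95). At 96% of that stretch the path is not yet at its end: the energy there lies 5.4 kcal/mol above the minimum at the product end of the path. The step has a reaction energy in electronic energy between the minima at the two ends of the path at B3LYP-D3(BJ)/def2-SVP in the gas phase that comes to 1.7 kcal/mol. B3LYP-D3(BJ)/def2-SVP puts this step's reaction energy too high: on the same geometries ωB97M-V/def2-TZVP gives -6.3 kcal/mol. In electronic energy the step is therefore downhill, not uphill.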